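`C/[N:7]=[C:1](\C)[O:5][C:8](=O)c1c(F)c(F)c(F)c(F)c1F`

N7-C8 has to be made and O5-C8 has to be broken in this reaction: `C/[N:7]=[C:1](\C)[O:5][C:8](=O)c1c(F)c(F)c(F)c(F)c1F>>C[N:7]([C:1](C)=[O:5])[C:8](=O)c1c(F)c(F)c(F)c(F)c1F`.

As drawn, from left to right, this step is a Mumm rearrangement.

What is the starting molecule? Its reacting atoms form a chain of four: N7, C1, O5 and C8. N7 carries a methyl group and is double-bonded to C1. C1 carries a second methyl group and is single-bonded to O5. O5 links C1 to C8, the carbon of a carbonyl group.

What sits at C8? Besides O5 and its carbonyl oxygen, C8 bears a pentafluorophenyl group: a benzene ring with a fluorine atom on each of its five free positions.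

How do the bonds of the chain change? The new bond N7-C8 joins the two ends of the chain, and C8 loses its link to O5. C1-N7 drops to a single bond. C1-O5 rises to a double bond. No atom enters or leaves, and the two structures are isomers, each drawn with no formal charge.

What is new in the product, `C[C:1](=[O:5])[N:7](C)[C:8](=O)c1c(F)c(F)c(F)c(F)c1F`? N7 now bears three carbon groups: its methyl group, the acetyl group built on C1, and the pentafluorobenzoyl group built on C8. O5 is now the carbonyl oxygen of C1.

In the steps of this class one molecule passes through the saddle point; either barrier is a height above the reactant at its lowest located minimum; energies, harmonic frequencies and geometries are from B3LYP-D3(BJ)/def2-SVP, gas phase.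

The zero-point energy is the vibrational energy left at absolute zero; the saddle point's share less the starting point's is added to the electronic barrier.

A barrier of 17.5 kcal/mol with zero-point energy stands beside this step's electronic barrier of 18.3 kcal/mol: the correction is -0.8 kcal/mol.

A median correction of -0.8 kcal/mol comes from 155 counted steps of the class; the range -1.1 kcal/mol to -0.6 kcal/mol covers four of five; the step told here lies inside that range.

Take 0.8 kcal/mol off a further step's electronic barrier to estimate its barrier with zero-point energy; of the class's counted steps at least four in five lay within the margin, 0.3 kcal/mol.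

Here: 17.5 kcal/mol with the median correction, 17.5 kcal/mol by the calculation: 0.0 kcal/mol apart, inside the margin.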